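What can be said about the barrier of a rearrangement before anything is computed for the molecule itself? The drawings come first. The reactant is `C[C@@H:9]([C:2](=O)O)/[C:3](N)=[CH:4]/N` and the product is `C/[CH:9]=[C:3](/N)[C@@H:4](N)[C:2](=O)O`. In the reactant the carboxyl carbon C2 is bonded to C9, the stereocentre that also bears a methyl group. C9 is joined to C3, which carries an amino group, and C3 is doubly bonded to C4, which carries the second amino group. In the product the carboxyl group stands on C4. The bond C9-C2 breaks and the bond C2-C4 forms. Along the carbon chain, C9-C3 rises to a double bond and C3-C4 drops to a single bond. The carboxyl group thus moves from one end of a three-carbon unit to the other end, and the reacting atoms C2, C9, C3 and C4 form a ring of four atoms at the transition state.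

Which reactions may serve as a basis of comparison, and what do they share? What makes these reactions one class: C2-C4 forms, C9-C2 breaks, and C9-C3 and C3-C4 change their bond order; one reactant molecule; the RGD1 data set, computed anew at B3LYP-D3(BJ)/def2-SVP. Nothing else is shared by rule. The numbers of the class are counted over 55 of the reactions of this class from the RGD1 data set that we have computed anew, each with a path of our own that joins its two ends.

How close does such a collection come when it is used to estimate its own entries? For the energies that follow, the level is ωB97M-V/def2-TZVP//B3LYP-D3(BJ)/def2-SVP in the gas phase and the energies are given in electronic energy, unless something else is named; a barrier is counted from the minimum at the reactant end of the path. The test over the collection yields a mean absolute error of 13.1 kcal/mol for the card's own estimate of the barrier in electronic energy (the median of the other members), each member left out in turn. As a count of close hits, for 7% of the members the left-out estimate lies within two kcal/mol of the calculated barrier.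

The anchor itself is a median barrier of the class of 66.0 kcal/mol in electronic energy above the minimum at the reactant end of the path. Toward the bottom of the distribution stands a 10th-percentile barrier of the class of 47.8 kcal/mol.

What does this give for the present molecule? Applied to the case at hand, the class card's estimate of 66.2 kcal/mol for the barrier in electronic energy above the minimum at the reactant end of the path at ωB97M-V/def2-TZVP//B3LYP-D3(BJ)/def2-SVP in the gas phase, made without this reaction, came out 11.7 kcal/mol too high. That figure is a statistic over other reactions and no calculation of this one. For the carboxyl shift itself, the located saddle point corresponds to a barrier of 54.5 kcal/mol in electronic energy above the minimum at the reactant end of the path at ωB97M-V/def2-TZVP//B3LYP-D3(BJ)/def2-SVP in the gas phase. The two minima joined by the path are separated by a reaction energy of 3.8 kcal/mol in electronic energy between the minima at the two ends of the path at ωB97M-V/def2-TZVP//B3LYP-D3(BJ)/def2-SVP in the gas phase.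

The lengths remain. How far apart are the carbon atoms of the forming and the breaking bond at the saddle points of the collection? For the forming bond the statistics show a median C2-C4 length of 1.96 Å at the transition states of the class and a 10th-percentile C2-C4 length of 1.73 Å. For the breaking bond they show a 90th-percentile C9-C2 length of 2.33 Å. Carried over to this reaction, the class card's estimate of 1.98 Å for C2-C4 at the transition state, made without this reaction, came out 0.27 Å too long. Likewise, the class card's estimate of 1.96 Å for C9-C2 at the transition state, made without this reaction, came out 0.24 Å too long. In the optimised transition-state structure, C2-C4 at the transition state, 1.71 Å, and C9-C2, 1.72 Å, are about the same. As to where on the path this point lies, the saddle point is central. How far has one bond come relative to the other? Here the bond orders are of Wiberg's kind, in the IAO basis, at B3LYP-D3(BJ)/def2-SVP. By that gauge, at the transition state, C2-C4 is further along than C9-C2.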